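The reactant `C/[C:4](O[CH2:6][CH:1](O)[CH3:7])=[N:8]/O` is a chain. C4 carries a methyl group, is doubly bonded to N8 and is singly bonded to an ether oxygen. N8 bears a hydroxyl group. The ether oxygen leads on to the methylene carbon C6, which is joined to C1. C1 holds a hydroxyl group and the methyl carbon C7, and H7 is one of the hydrogens on C7.

What has to happen to reach `O[CH:1]=[CH2:7]` and `C[C:4]1([NH:8]O)O[CH2:6]1`? C1-C6 breaks and C7-H7 breaks. C6-C4 forms and N8-H7 forms. C6 and C4 are both attached to the ether oxygen, so the new carbon-carbon bond closes a three-membered ring. C1-C7 rises to a double bond, and C4-N8 drops to a single bond. The reacting atoms H7, C7, C1, C6, C4 and N8 form a ring of six atoms at the transition state.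

What would one expect from the structures alone? The forecaster reasoned that cleaving a single bond between two saturated carbons, taking a hydrogen from a plain methyl group and closing a small ring should all be costly. It thought the products would be much poorer in stability than the reactant, so the barrier was expected to be very high and the transition state was expected to lie late. The forecaster argued that the light hydrogen should move first toward the nitrogen. It reasoned that this shift would build negative character on C7 and C1, which would then expel C6 onto C4. The forecaster pictured the carbon-carbon cleavage and the ring closure as a second phase behind a single transition state, so the path was expected to run in two stages.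

Two conventions come before the path is followed. For the bonds, bond orders are Wiberg bond orders in the IAO basis. For the energies, the level is B3LYP-D3(BJ)/def2-SVP in the gas phase and the energies are given in electronic energy, unless something else is named; a barrier is counted from the minimum at the reactant end of the path.

Where do the four bonds stand in the middle of the stretch? The thing to look at is the hydrogen on C7 beside the carbon skeleton: 49% into the stretch of the path in which the bonds change, the electronic energy at B3LYP-D3(BJ)/def2-SVP in the gas phase stands at 83.3 kcal/mol above the minimum at the reactant end of the path; C6-C4 is 1.87 Å long (bond order 0.29), N8-H7 is 1.72 Å long (0.12), C1-C6 is 2.25 Å long (0.55), C7-H7 is 1.13 Å long (0.81).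

Which of the two breaking bonds goes first? On the sequence, the blind forecast that C7-H7 would change before C1-C6 along the path does not hold: along the path C7-H7 lags behind C1-C6. The nitrogen side of the hydrogen transfer can be set against the same carbon-carbon bond: along the path N8-H7 lags behind C1-C6.

Where does the top of the path come? In the calculation, the transition state comes at 68% of the stretch of the path in which the bonds change. The blind forecast that the transition state would be late does not hold: judged by how far the bond changes have come, the transition state is central.

How high is that top? The climb along this path comes out as a 90.4 kcal/mol barrier in electronic energy above the minimum at the reactant end of the path at B3LYP-D3(BJ)/def2-SVP in the gas phase. Single-point energies on the same geometries give a 95.0 kcal/mol barrier in electronic energy above the minimum at the reactant end of the path at ωB97M-V/def2-TZVP//B3LYP-D3(BJ)/def2-SVP in the gas phase. As for the height, the blind forecast of 70.0 kcal/mol for the barrier in electronic energy above the minimum at the reactant end of the path at B3LYP-D3(BJ)/def2-SVP in the gas phase lies 20.4 kcal/mol under the calculated value.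

Is there a break in the path between the hydrogen transfer and the carbon shift? The blind forecast that the path would run in two stages does not hold: the path runs in one stage.

What remains is the product end, where the three-membered ring and the N-H bond are the things to inspect: 100% into the stretch of the path in which the bonds change, the electronic energy at B3LYP-D3(BJ)/def2-SVP in the gas phase stands at 60.8 kcal/mol above the minimum at the reactant end of the path; C6-C4 is 1.51 Å long (bond order 0.92), N8-H7 is 1.02 Å long (0.84), C1-C6 is 2.50 Å long (0.03), C7-H7 is 1.85 Å long (0.06).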